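`CO[C:7](=O)[C@@:5]1(C)[CH:9]=[CH:3][C:8](c2ccccn2)=[CH:1]1`

A: The molecule holds a five-membered carbon ring with two double bonds. Ring carbon C5 carries a methyl group and the ester group, whose carbonyl carbon is C7. Its ring neighbours are C9 and C1, and a pyridyl group sits on C8.

B: Show me the step as drawn.

A: It is `CO[C:7](=O)[C@@:5]1(C)[CH:9]=[CH:3][C:8](c2ccccn2)=[CH:1]1>>CO[C:7](=O)[C@@H:9]1[C:5](C)=[CH:1][C:8](c2ccccn2)=[CH:3]1`. C7-C9 forms while C7-C5 breaks. C5-C1 and C3-C8 each rise to a double bond, and C9-C3 and C8-C1 each drop to a single bond.

A: As drawn, from left to right, this step is a [1,5]-sigmatropic shift of an acyl group around a cyclopentadiene ring.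

B: What would one expect for the climb, from the structures alone?

A: The forecaster reasoned that the carbonyl carbon could accept electron density from the ring at a bridged transition state. That should put the barrier below what an alkyl or hydrogen shift would need in a similar ring. The pyridyl group should change it only slightly.

B: And the balance between the two sides?

A: The forecaster reasoned that the methyl group on a diene carbon would give a more substituted diene. Losing the quaternary carbon that bears both groups should also help. The step should then run downhill.

B: Now the calculation.

A: Energies are given in electronic energy at ωB97M-V/def2-TZVP//B3LYP-D3(BJ)/def2-SVP in the gas phase, unless something else is named, and a barrier is counted from the reactant at its lowest located minimum. The calculation finds a barrier in electronic energy above the reactant at its lowest located minimum at ωB97M-V/def2-TZVP//B3LYP-D3(BJ)/def2-SVP in the gas phase that comes to 31.6 kcal/mol. The blind forecast of 27.0 kcal/mol for the barrier in electronic energy above the reactant at its lowest located minimum at ωB97M-V/def2-TZVP//B3LYP-D3(BJ)/def2-SVP in the gas phase came out 4.6 kcal/mol too low.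

B: Start with the zero-point energy.

A: With it comes a barrier in electronic energy with zero-point energy above the reactant at its lowest located minimum at ωB97M-V/def2-TZVP//B3LYP-D3(BJ)/def2-SVP in the gas phase that comes to 30.2 kcal/mol.

B: Enthalpy?

A: That step brings a barrier in enthalpy above the reactant at its lowest located minimum at ωB97M-V/def2-TZVP//B3LYP-D3(BJ)/def2-SVP in the gas phase that comes to 30.1 kcal/mol.

B: Free energy?

A: Here we reach a barrier in free energy (harmonic, 1 atm) above the reactant at its lowest located minimum at ωB97M-V/def2-TZVP//B3LYP-D3(BJ)/def2-SVP in the gas phase that comes to 31.1 kcal/mol.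

B: And the low modes?

A: Their treatment leads to a barrier in free energy (low modes after Grimme, 1 atm) above the reactant at its lowest located minimum at ωB97M-V/def2-TZVP//B3LYP-D3(BJ)/def2-SVP in the gas phase that comes to 30.5 kcal/mol.

B: What does a standard state stand for?

A: A standard state is the reference concentration at which every dissolved species is counted, here a molar one in place of a pressure. On that footing stands a barrier in free energy (harmonic, 1 M) above the reactant at its lowest located minimum at ωB97M-V/def2-TZVP//B3LYP-D3(BJ)/def2-SVP in the gas phase that comes to 31.1 kcal/mol. Its companion is a barrier in free energy (low modes after Grimme, 1 M) above the reactant at its lowest located minimum at ωB97M-V/def2-TZVP//B3LYP-D3(BJ)/def2-SVP in the gas phase that comes to 30.5 kcal/mol.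

B: Keep the geometries and change the level.

A: On the geometries optimised at B3LYP-D3(BJ)/def2-SVP, the saddle point's and those of the minima on both sides, the barrier in electronic energy above the reactant at its lowest located minimum in the gas phase comes to 28.9 kcal/mol at B3LYP-D3(BJ)/def2-SVP, 29.2 kcal/mol at B3LYP-D3(BJ)/6-31G(d), 31.2 kcal/mol at ωB97X-D/def2-TZVP and 31.6 kcal/mol at ωB97M-V/def2-TZVP.

B: Measured against the geometry's own level?

A: In electronic energy in the gas phase, the change from B3LYP-D3(BJ)/def2-SVP to B3LYP-D3(BJ)/6-31G(d)//B3LYP-D3(BJ)/def2-SVP moves the barrier, counted from the reactant at its lowest located minimum, by 0.3 kcal/mol, which counts as about the same. Then the range-separated functional: in electronic energy in the gas phase, the change from B3LYP-D3(BJ)/def2-SVP to ωB97X-D/def2-TZVP//B3LYP-D3(BJ)/def2-SVP raises the barrier, counted from the reactant at its lowest located minimum, by 2.3 kcal/mol.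

B: Where does the step lead?

A: The step ends with a reaction energy of -1.6 kcal/mol in electronic energy between the minima at the two ends of the path at ωB97M-V/def2-TZVP//B3LYP-D3(BJ)/def2-SVP in the gas phase. The path also carries a reaction energy of -2.7 kcal/mol in electronic energy between the minima at the two ends of the path at B3LYP-D3(BJ)/def2-SVP in the gas phase. The calculation has a reaction energy of -2.9 kcal/mol in electronic energy between the separate, relaxed molecules of the two sides at ωB97M-V/def2-TZVP//B3LYP-D3(BJ)/def2-SVP in the gas phase. The blind forecast of -4.0 kcal/mol for the reaction energy in electronic energy between the separate, relaxed molecules of the two sides at ωB97M-V/def2-TZVP//B3LYP-D3(BJ)/def2-SVP in the gas phase came out 1.1 kcal/mol too low, which counts as a hit.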